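Frontier orbital energies are the entry into the reaction `C[C:9]#[N+:1][N-:2]c1ccc(F)cc1.C[N:7]=[CH2:5]>>C[C:9]1=[N:1][N:2](c2ccc(F)cc2)[CH2:5][N:7]1C`, in which partner A is `C[C:9]#[N+:1][N-:2]c1ccc(F)cc1`, which bears N1, N2 and C9, and partner B is `[CH2:5]=[N:7]C`, which bears C5 and N7. The calculation places the HOMO of partner A at -5.4 eV at B3LYP-D3(BJ)/def2-SVP and the LUMO of partner A at -1.0 eV at B3LYP-D3(BJ)/def2-SVP. Partner B has the HOMO of partner B at -6.9 eV at B3LYP-D3(BJ)/def2-SVP and the LUMO of partner B at -0.3 eV at B3LYP-D3(BJ)/def2-SVP. Which pairing of an occupied with an empty orbital lies closer? The gap from the HOMO of partner A to the LUMO of partner B at B3LYP-D3(BJ)/def2-SVP, 5.2 eV, is smaller than the gap from the HOMO of partner B to the LUMO of partner A at B3LYP-D3(BJ)/def2-SVP, 5.8 eV.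

As drawn, from left to right, this step is a 1,3-dipolar cycloaddition of a nitrile imine to an imine.

The drawn structures give the bond changes. C9-N7 and N2-C5 are the two bonds that form, and the product holds a ring of five atoms. N7-C5 drops to a single bond, and C9-N1 is drawn triple on the left and double on the right. C9 carries a methyl group, N2 a fluorophenyl group and N7 a methyl group, while C5 is a methylene end.

Charges are IAO charges and bond orders are Wiberg bond orders in the IAO basis, at B3LYP-D3(BJ)/def2-SVP. How long are the new bonds at the saddle point, how far has each changed, and in which sequence do they change? The transition state has lengths of 2.11 Å for C9-N7 and 2.56 Å for N2-C5 at the transition state. The path ends with C9-N7 at 1.39 Å at the product end of the path and N2-C5 at 1.45 Å. The bond orders at the saddle point show C9-N7 with a bond order of 0.27 at the transition state and N2-C5 with a bond order of 0.14. Of the bonds already present, the structure has C9-N1 with a bond order of 2.10, N7-C5 with a bond order of 1.79 and N1-N2 with a bond order of 1.34. In terms of progress, C9-N7 stands at 24% of its change in bond order, and N2-C5 stands at 14% of its change in bond order. Along the path C9-N7 changes before N2-C5, and the path runs in two stages through a single transition state, with no minimum between them. This is an early transition state.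

The setting, unless another is named: free energy (harmonic, 1 M), ωB97M-V/def2-TZVP//B3LYP-D3(BJ)/def2-SVP, the gas phase, with a barrier measured from the separated molecules. What does it cost to bend each partner into shape? The electronic distortion energy of partner A at B3LYP-D3(BJ)/def2-SVP in the gas phase, 10.3 kcal/mol, is larger than that of partner B, 0.9 kcal/mol. Set against this stands an electronic interaction energy of -12.2 kcal/mol between the two distorted partners at the transition state at B3LYP-D3(BJ)/def2-SVP in the gas phase. How high is the climb? The calculation arrives at a barrier that comes to 13.5 kcal/mol in free energy (harmonic, 1 M) above the separated molecules at ωB97M-V/def2-TZVP//B3LYP-D3(BJ)/def2-SVP in the gas phase. Where does the step end? It closes with a -48.8 kcal/mol reaction energy in free energy (harmonic, 1 M) between the separate, relaxed molecules of the two sides at ωB97M-V/def2-TZVP//B3LYP-D3(BJ)/def2-SVP in the gas phase.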